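Which groups sit on the reacting atoms can be read from the reaction as drawn, `CC(C)[C:6]#[N+:8][O-:5].CS[C:9](C)=[CH2:1]>>CS[C@@:9]1(C)[C:6](C(C)C)=[N:8][O:5][CH2:1]1`. The step drawn here, read from left to right, is a 1,3-dipolar cycloaddition of a nitrile oxide to an alkene. The nitrile oxide `CC(C)[C:6]#[N+:8][O-:5]` carries an isopropyl group on C6. C6 is triply bonded to N8, and N8 is singly bonded to O5; as drawn, N8 bears a formal positive charge and O5 a formal negative one. The alkene `[CH2:1]=[C:9](C)SC` has a terminal methylene carbon, C1, doubly bonded to C9. C1 bears two hydrogens and no other group. C9 bears two groups, a methyl group and a methylthio group, and the sulfur of the latter is attached directly to C9. A sulfur atom therefore stands next to one reacting carbon, and the branching carbon of the isopropyl group stands next to another. The bonds within these groups are the same on both sides of the arrow. Two bonds form. C6-C9 joins the carbon of the nitrile oxide to the substituted carbon of the alkene, and O5-C1 joins the oxygen to the methylene carbon. C9-C1 drops to a single bond, and C6-N8, triple as drawn in the nitrile oxide, is a double bond in the product. The product `CS[C@:9]1(C)[CH2:1][O:5][N:8]=[C:6]1C(C)C` holds a new five-membered ring of C6, N8, O5, C1 and C9, with no formal charge left on N8 or O5. C9 now bears four different substituents, the methyl group, the methylthio group, C6 and C1, and the product is drawn with a single configuration at this centre. On geometries from B3LYP-D3(BJ)/def2-SVP throughout: electronic energies in the gas phase, with barriers from the separated molecules. This step's barrier is 20.8 kcal/mol at M06-2X/def2-TZVP and 17.3 kcal/mol at ωB97M-V/def2-TZVP: it moves by -3.5 kcal/mol. Its class, 1,455 steps computed alike, has a median of -3.1 kcal/mol for that change, with eight of ten from -3.7 kcal/mol to -2.2 kcal/mol: this step lies inside that span. The barrier at M06-2X/def2-TZVP with the class's median added came within 0.9 kcal/mol of the barrier at ωB97M-V/def2-TZVP in eight of ten or more of these steps: allow for as much on a next step of the class. On this step itself 20.8 kcal/mol with the median added gives 17.7 kcal/mol, 0.4 kcal/mol from the 17.3 kcal/mol at ωB97M-V/def2-TZVP: within that allowance; with nothing added the two barriers lie 3.5 kcal/mol apart; this step is itself among the 1,455 steps counted.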